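`CC[CH:2]=[N+:4]=[N-:3].CO[C:9]#[CH:7]`

Look first at what sits on the reacting atoms, and trust only the drawing. C2 carries an ethyl group and one hydrogen, and a double bond joins it to N4. N4 bears the positive formal charge. N3 is the terminal atom of that chain and bears the negative formal charge. N4 and N3 carry no group of any kind. In the alkyne, C9 carries a methoxy group, bonded through its oxygen, and C7 carries one hydrogen. A triple bond joins C9 to C7.

The reaction as drawn is `CC[CH:2]=[N+:4]=[N-:3].CO[C:9]#[CH:7]>>CC[C@@H:2]1[N:4]=[N:3][CH:7]=[C:9]1OC`. As drawn, from left to right, this step is a 1,3-dipolar cycloaddition of a diazo compound to an alkyne.

Now read the right-hand side with suspicion. The product holds a ring of five atoms. Its members, going round, are C2, N4, N3, C7 and C9. Two bonds form, C2-C9 and N3-C7. C2-N4 drops to a single bond. C9-C7 stands as a double bond on the right-hand side, with the methoxy group still on C9 and the hydrogen still on C7. C2 keeps its ethyl group and its hydrogen.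

The drawing gives no distance and no energy. For those, the calculation is the only witness. The setting, unless another is named: electronic energy, B3LYP-D3(BJ)/def2-SVP, the gas phase, with a barrier measured from the complex of the two partners. By bond order is meant the Wiberg bond order in the IAO basis, by charge the IAO charge.

Where does the transition state lie? 27% of the stretch of the path in which the bonds change lies before the transition state. And what do the pairs C2 and C9, N3 and C7, show at that point? Once 27% of the stretch of the path in which the bonds change lies behind, the electronic energy at B3LYP-D3(BJ)/def2-SVP in the gas phase has come to 12.9 kcal/mol above the complex of the two partners; C2-C9 measures 2.20 Å (bond order 0.28), N3-C7 measures 2.48 Å (0.21).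

How high is that barrier? The climb comes out as a 12.9 kcal/mol barrier in electronic energy above the complex of the two partners at B3LYP-D3(BJ)/def2-SVP in the gas phase, and beside it stands a 14.7 kcal/mol barrier in electronic energy above the complex of the two partners at ωB97M-V/def2-TZVP//B3LYP-D3(BJ)/def2-SVP in the gas phase.

By bond order, how far have the forming bonds come at the transition state? The two forming bonds have made 23% of their change in bond order at the transition state, on average: by that measure (under 40% early, over 60% late) it is early; where it lies on the way, in per cent of the stretch, is another measure. Along the path the bonds change in one stage.

Test C2 and C9 again, and N3 and C7: what do those pairs measure at the close of the stretch? Once 99% of the stretch of the path in which the bonds change lies behind, the electronic energy at B3LYP-D3(BJ)/def2-SVP in the gas phase has come to 53.0 kcal/mol below the complex of the two partners; C2-C9 measures 1.52 Å (bond order 0.97), N3-C7 measures 1.54 Å (1.04). From the point at 99% of that stretch the energy has 9.3 kcal/mol yet to fall to the minimum at the product end of the path. For the whole step the calculation finds a reaction energy that comes to -62.3 kcal/mol in electronic energy between the minima at the two ends of the path at B3LYP-D3(BJ)/def2-SVP in the gas phase.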